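`c1(F)c(F)ccc([CH2:4][C@@H:1]2[CH2:8][N:3]([c:5]3ccc(cc3)Cl)[C@@H:7]([c:9]3c(cc(cc3)Cl)Cl)[CH2:6][CH2:2]2)c1`

The part that moves is the ring C1-C8-N3-C7-C6-C2 in this molecule: `c1(F)c(F)ccc([CH2:4][C@@H:1]2[CH2:8][N:3]([c:5]3ccc(cc3)Cl)[C@@H:7]([c:9]3c(cc(cc3)Cl)Cl)[CH2:6][CH2:2]2)c1`. N3 carries a chlorophenyl ring through C5, and next door C7 carries a dichlorophenyl ring through C9. On the opposite side, C1 holds the methylene C4, which links the ring to a difluorophenyl group. What happens here is a piperidine ring leaving its chair. All bonds stay in place, and the drawing is the same at both ends. The origin of the energies and coordinates is the neural network potential OrbMol v2. The chair is the one in which C4 on C1 is equatorial, C5 on N3 is axial and C9 on C7 is equatorial. A chair with an axial group need not be the lower of the ring's two chairs. The ring sets out as a chair and ends as a boat-like form.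

The forecaster saw only the drawing and the motion, and began from the parent piperidine, taking its crest and its twist form as reference values to adjust for the substituents. The starting chair looked unrelaxed: the axial chlorophenyl on N3 kept nitrogen pyramidal, left its lone pair poorly aligned with the aryl pi system, met axial hydrogens across the ring and sat gauche to the dichlorophenyl on C7. Moving towards a twist form was taken to let N3 flatten, feed its lone pair into the chlorophenyl, and ease the contact between the aryl groups at C5 and C9 by turning the torsion about the N3-C7 bond. The forecaster therefore brought both the barrier and the end energy down from the parent values. The benzyl-type group on C1 got little weight, as it could stay pseudo-equatorial, though dispersion between the aryl rings in the gas phase was thought to help folded twist forms a little. Torsional strain around C2-C6 and C6-C7 still had to be paid at the crest, so the barrier stayed substantial, and the forecaster took somewhat more off the twist energy than off the crest.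

Now the numbers. The zero is the starting form, with gas-phase electronic energy, if nothing else is said. The computation shows a climb of 8.6 kcal/mol in electronic energy to the saddle point and a barrier of 8.3 kcal/mol in free energy at 298 K, low modes after Grimme. The path began from one initial conformer. For the barrier in electronic energy the guess came to 8.5 kcal/mol, 0.1 kcal/mol too low. The step ends 3.6 kcal/mol above its start in electronic energy. On end minus start in electronic energy the forecaster offered 3.0 kcal/mol, which is 0.6 kcal/mol too low. In free energy at 298 K, end minus start is 3.3 kcal/mol. The path also carries a barrier of 5.0 kcal/mol in electronic energy for the way back. The potential approximates ωB97M-V/def2-TZVPD. The ring's puckering amplitude goes from 0.60 Å in the chair to 0.58 Å at the saddle and to 0.78 Å in the boat-like form. The total of the bond angles around N3 is about 340° in the chair, 340° at the saddle and about 345° in the boat-like form. Other ways out of this chair, and the other chair, were not computed.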